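Which groups sit on or next to the reacting atoms in `C[C@@H:3]1[CH:4]=[C:6](c2ccco2)[CH2:7][C:5]1=[O:2]>>C/[CH:3]=[CH:4]\[C:6](c1ccco1)=[CH2:7].[C-:5]#[O+:2]`? The step drawn here, read from left to right, is a cheletropic loss of carbon monoxide from a cyclic ketone to a diene.

What is the molecule on the left? It is a ketone whose ring consists of five carbon atoms. Its carbonyl carbon, C5, carries O2 and stands between C3 and C7. C3 bears a methyl group and one hydrogen, and it is a stereocentre. C7 is a methylene carbon. C6, the ring neighbour of C7, bears a furyl group, and C4, the ring neighbour of C3, bears one hydrogen.

What stands on the right? Two molecules: the open-chain diene `C=C(/C=C\C)c1ccco1` and carbon monoxide, `[C-:5]#[O+:2]`, drawn with a formal negative charge on C5 and a formal positive charge on O2.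

Which bonds are gone? C3-C5 breaks and C7-C5 breaks, and C5 leaves the ring with O2. No pair of atoms that is apart on the left is bonded on the right.

How do the remaining bonds differ as drawn? C3-C4 rises to a double bond. C6-C7 rises to a double bond. C4-C6 drops to a single bond. C5-O2 is a double bond in the ketone and a triple bond in carbon monoxide.

What becomes of the stereocentre? It is gone on the right, and across C3-C4 the methyl group stands cis to C6.

The level is B3LYP-D3(BJ)/def2-SVP in the gas phase, for geometries and harmonic frequencies too; the class is one in which one molecule becomes two; both reaction energies are taken between the separate, relaxed molecules of the two sides, the reactant side's energy being taken off the product side's; each species counts as an ideal gas at 1 atm, 298.15 K. For this step the calculation gives a reaction energy of 32.9 kcal/mol in electronic energy and of 17.8 kcal/mol in free energy: its correction is -15.1 kcal/mol. The entropy term alone comes to -12.4 kcal/mol: two molecules move and turn freely where one did, and what was vibration is now free motion; the rest of the correction, -2.7 kcal/mol, is zero-point energy and thermal enthalpy. Whatever the class, over 8,144 computed steps in which one molecule becomes two, the largest with 24 non-hydrogen atoms, the median correction is -15.1 kcal/mol, four in five from -17.1 kcal/mol to -13.3 kcal/mol; for a step whose class is not counted, that gives: electronic reaction energy less 15.1 kcal/mol, margin 2.0 kcal/mol. The margin is too narrow for some kinds of splitting, though, which take off about 18 kcal/mol. Set apart as this class, 454 counted steps show a median correction of -14.8 kcal/mol, with -15.3 kcal/mol to -14.1 kcal/mol for four in five; this step lies inside that range. On a further step of the class the estimate of the reaction energy in free energy is its electronic reaction energy less 14.8 kcal/mol, give or take 0.7 kcal/mol (how far that range reaches from its median); a margin here is on the correction alone, not on the reaction energy's own accuracy. On this step the rule by the count of molecules gives 17.8 kcal/mol, which is the computed value to the tenth. By the class's rule the estimate is 32.9 kcal/mol less 14.8 kcal/mol, or 18.1 kcal/mol: a gap of 0.3 kcal/mol to the computed 17.8 kcal/mol, inside that rule's margin of 0.7 kcal/mol; the nearer estimate is the coarser one. B3LYP-D3(BJ)/def2-SVP puts this step's electronic reaction energy too high: on the same geometries ωB97M-V/def2-TZVP gives +27.4 kcal/mol.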